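Which groups sit on the reacting atoms? The first partner in both members is `C[C:9]#[N+:4][CH2-:2]`, with a methyl group on C9, a bare methylene end at C2, and N4 between them. The second partner is a cyclopentene with one substituted alkene carbon. In `FC(F)(F)[C:5]1=[CH:3]CCC1` the trifluoromethyl group sits on C5, and in `COC[C:5]1=[CH:3]CCC1` the methoxymethyl group sits on that same atom. C3, the other alkene carbon, carries a hydrogen in both.

The trifluoromethyl member as drawn is `C[C:9]#[N+:4][CH2-:2].FC(F)(F)[C:5]1=[CH:3]CCC1>>C[C:9]1=[N:4][CH2:2][C@H:3]2CCC[C@@:5]12C(F)(F)F`. Two bonds form in each member: C9-C5 and C2-C3. The group that varies stands directly on an atom that gains a bond, and nothing else differs between the two reactions.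

What should this one change do to the barrier? The forecaster reasoned that the filled orbital of the dipole would meet the empty orbital of the alkene. It reasoned that the trifluoromethyl group on C5 would pull electrons inductively and turn C3 into a good acceptor for C2. The methoxymethyl group was thought to leave the alkene close to unactivated. The forecaster expected the trifluoromethyl member to have the lower barrier by the margin that should separate an unactivated alkene from a moderately electron-poor one.

Energies are given in electronic energy at ωB97M-V/def2-TZVP//B3LYP-D3(BJ)/def2-SVP in the gas phase and a barrier is counted from the separated molecules, unless something else is named. The blind forecast that the trifluoromethyl member would have the lower barrier holds: the barrier in electronic energy above the separated molecules at ωB97M-V/def2-TZVP//B3LYP-D3(BJ)/def2-SVP in the gas phase for the methoxymethyl member, 6.7 kcal/mol, is higher than that for the trifluoromethyl member, 2.5 kcal/mol. As for the size of the gap, the blind forecast of 3.0 kcal/mol for the gap by which the trifluoromethyl member would lie below the other, both barriers taken in electronic energy above the separated molecules at ωB97M-V/def2-TZVP//B3LYP-D3(BJ)/def2-SVP in the gas phase, came out 1.2 kcal/mol too small, which counts as a hit.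

What separates the two members, then, in a single figure? The barrier in electronic energy above the separated molecules at ωB97M-V/def2-TZVP//B3LYP-D3(BJ)/def2-SVP in the gas phase of the methoxymethyl member lies 4.2 kcal/mol above that of the trifluoromethyl member.

How far have the two forming bonds come at the saddle point? Charges are IAO charges and bond orders are Wiberg bond orders in the IAO basis, at B3LYP-D3(BJ)/def2-SVP. The transition state is early in both members. Bond by bond, C2-C3 and C9-C5 are about equally far along at the transition state of the trifluoromethyl member, and at the transition state of the methoxymethyl member, C2-C3 and C9-C5 are about equally far along. The two members are about the same in the mean share of their change in bond order that the two forming bonds have made, the charge on C9, the charge on C2 and the synchronicity, all at the transition state.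

Where do the two saddle points part? At the carbon that carries the group, the charge on C5 at the transition state of the methoxymethyl member, -0.02 e, is more positive than that at the transition state of the trifluoromethyl member, -0.08 e. At its neighbour in the alkene, the charge on C3 at the transition state of the methoxymethyl member, -0.18 e, is more negative than that at the transition state of the trifluoromethyl member, -0.15 e.

Where does the step end? The products are the fused bicycles `C[C:9]1=[N:4][CH2:2][C@H:3]2CCC[C@@:5]12C(F)(F)F` and `COC[C@:5]12CCC[C@H:3]1[CH2:2][N:4]=[C:9]2C`, with the new ring running through N4. The reaction energy in electronic energy between the separate, relaxed molecules of the two sides at ωB97M-V/def2-TZVP//B3LYP-D3(BJ)/def2-SVP in the gas phase for the methoxymethyl member, -78.8 kcal/mol, is higher than that for the trifluoromethyl member, -80.7 kcal/mol.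

One more look goes to the method that supplied the geometries. The barrier in electronic energy above the separated molecules at B3LYP-D3(BJ)/def2-SVP in the gas phase for the trifluoromethyl member, -1.2 kcal/mol, is lower than that for the methoxymethyl member, 3.4 kcal/mol.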